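`S=c1n(-c2cc[c:4]([I:3])cc2)c(=S)n2n1CCCC2.[Cu:1]<-1(<-[n]2ccccc2-c2[n]1cccc2)[N:2]1C(CCC1)=O`

We begin with the groups next to Cu1, and we put the whole step on the board: `S=c1n(-c2cc[c:4]([I:3])cc2)c(=S)n2n1CCCC2.[Cu:1]<-1(<-[n]2ccccc2-c2[n]1cccc2)[N:2]1C(CCC1)=O>>[Cu:1]<-1([I:3])(<-[n]2c(-c3[n]1cccc3)cccc2)([N:2]1C(CCC1)=O)[c:4]1ccc(cc1)-n1c(=S)n2CCCCn2c1=S`. The ligands on Cu1 at the start include bipyridine and a deprotonated pyrrolidinone. N2 is bonded to the carbonyl carbon of a five-membered ring, and the bipyridine holds Cu1 through both of its ring nitrogens. C4 carries I3 on a benzene ring, and the para carbon of that ring bears a nitrogen of a fused heterocycle. In that heterocycle, a five-membered ring with both thione carbons shares a nitrogen-nitrogen bond with a saturated six-membered ring. The step is the cleavage of an aryl-halogen bond at a neutral copper complex, an oxidative addition. As drawn, Cu1-C4 and Cu1-I3 form, and C4-I3 breaks. A neural network potential named OrbMol v2 yielded both geometries and energies. The two drawn molecules make up a single complex at the start. At the start the aryl halide lies beside the complex and is not bound to Cu1, so the barrier holds its whole approach. All three points were computed with paired spins, as a singlet.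

The forecaster saw the structures, the type of step, the method and a remark on the start, and no number. The forecaster took the anionic N2 as the main push, lifting the filled metal orbitals toward the antibonding orbital of C4-I3, yet judged that monovalent copper resisted reaching the trivalent state and set a substantial barrier. It reasoned that the electron-withdrawing heterocycle on the para carbon lowered the acceptor orbital at C4 and eased the charge build-up at the saddle point, trimming the barrier a little. It then took some of that gain back: the starting pair was probably well packed, with the aryl system stacked on the bipyridine, and the isolated pair had no surroundings to cushion a polarised saddle point. For the end it pictured a crowded trivalent copper species with a weak apical bond to I3, and it judged that the new bonds to Cu1 did not repay the broken C4-I3 bond and the cost of oxidising copper. From the uphill step it judged the saddle point late and three-centred, with Cu1-C4 almost formed and C4-I3 well stretched.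

We now leave the forecast and take up the calculation. OrbMol v2 aims to copy ωB97M-V/def2-TZVPD, and a small network trained at this level on like steps corrected its electronic energies. We ask first what the climb costs. Values are gas-phase electronic energy, counted from the starting minimum, save where noted. We find a saddle point 29.3 kcal/mol above the start in electronic energy. The barrier starts from one conformer and arrangement of the partners, and a lower one may exist. The guess for the barrier in electronic energy, 29.0 kcal/mol, lay 0.3 kcal/mol too low. Where does the step end? The second minimum sits 24.2 kcal/mol above the first in electronic energy. The forecast of 12.0 kcal/mol for the end minus the start in electronic energy lay 12.2 kcal/mol too low. From the end, we read 5.1 kcal/mol in electronic energy for the reverse step. Thermal terms stem from the potential without the correction. We then write down a free energy barrier of 28.0 kcal/mol at 298 K and one atmosphere (low modes treated after Grimme), and in free energy at 298 K the end lies at 22.0 kcal/mol against the start. Now we look at the atoms around Cu1, which after the step carries the bipyridine, N2, C4 and I3 together. Cu1-C4 goes from 2.06 Å at the transition state to 1.90 Å after the step. On Cu1-C4 at the transition state the forecaster gave 2.00 Å, which is 0.06 Å too short. At the saddle point Cu1-I3 is 2.53 Å, after the step 2.48 Å. C4-I3 runs from 2.09 Å through 2.41 Å at the transition state to 3.03 Å. The forecast of 2.45 Å for C4-I3 at the saddle point lay 0.04 Å too long. The angle C4-Cu1-I3 is 62° at the saddle and 86° after the step, and the angle N2-Cu1-C4 runs from 94° in the transition structure to 83° after the step. Cu1-N2 runs from 1.96 Å in the transition state to 1.90 Å after the step. At the end of this step one nitrogen of the chelating ligand is held only loosely by copper.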